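Question: for the step `C[C@H:8]1C[N:1]1CC#N>>C[C-:8]1C[NH+:1]1CC#N`, which bonds change, how large is the correction to its barrier, and what margin belongs to a further step of its class? In this step, as in every member of its class, a hydrogen-nitrogen bond forms and a carbon-hydrogen bond breaks; the members are steps that start from one molecule, all from two public data sets and recomputed here. For the class it counts which bonds change and which of them share an atom, nothing else in the molecule; no member has more than 9 non-hydrogen atoms. The reactant is an aziridine, a three-membered ring of one nitrogen and two carbons, and it carries no formal charge. The reacting carbon C8 bears a methyl group and the hydrogen H8. Its other two bonds lie in the ring, one to the reacting nitrogen N1 and one to an unlabelled methylene group. C8 is a stereocentre as drawn. N1 bears a cyanomethyl group, a methylene group that links it to the cyano group, and it has no hydrogen. C8 and N1 are directly bonded neighbours in the ring. Between the two structures, C8-H8 breaks and N1-H8 forms, and H8 changes its partner from C8 to N1. In the product `C[C-:8]1C[NH+:1]1CC#N`, N1 bears the former H8 and a formal positive charge, while C8 bears no hydrogen and a formal negative charge, and its stereo mark is gone. The two barriers are taken from the minimum at the reactant end of the path; one level serves throughout, B3LYP-D3(BJ)/def2-SVP in the gas phase, for geometries and harmonic frequencies too; in this class one molecule passes through the saddle point. No vibration is ever at rest; what all of them keep at absolute zero is the zero-point energy, and its change enters the barrier. This step has an electronic barrier of 79.1 kcal/mol; with zero-point energy it stands at 75.3 kcal/mol: a correction of -3.8 kcal/mol. -3.7 kcal/mol is the median correction over 197 of the class's steps, and -4.3 kcal/mol to -3.2 kcal/mol holds four in five of them; the step told here lies inside that range. An estimate for a further step of the class: its electronic barrier with 3.7 kcal/mol taken off, give or take 0.6 kcal/mol; at least four counted steps in five bear that out. For this step the median correction gives 75.4 kcal/mol, the computed barrier 75.3 kcal/mol: a gap of 0.1 kcal/mol, inside the margin.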